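The bonds to be made and broken can be read from the labelled reaction `O=[C:8]=[CH2:9].FC(F)[C:1]#[CH:5]>>O=[C:8]1[CH2:9][CH:5]=[C:1]1C(F)F`. As drawn, from left to right, this step is a [2+2] cycloaddition of a ketene with an alkyne to a cyclobutenone. On the left stand two molecules: the ketene `[CH2:9]=[C:8]=O`, whose C8 carries the oxygen and is doubly bonded to the methylene carbon C9 with its two hydrogens, and the alkyne `[CH:5]#[C:1]C(F)F`, whose triple bond C1-C5 joins C1, bearing the difluoromethyl group, to C5, bearing one hydrogen. On the right stands one molecule, the cyclobutenone `O=[C:8]1[CH2:9][CH:5]=[C:1]1C(F)F`. Two bonds are new there, C9-C5 and C8-C1, and no bond is gone: C9-C8 drops to a single bond, and C1-C5 is a double bond in the product. The ring closed in this way has four atoms, and the difluoromethyl group stands on its alkene carbon C1, next to the carbonyl carbon C8. The geometries come from B3LYP-D3(BJ)/def2-SVP and stay the same at both levels; all energies are electronic energies in the gas phase; each reaction energy is taken between the separate, relaxed molecules of the two sides. At M06-2X/def2-TZVP this step's reaction energy is -38.0 kcal/mol; at ωB97M-V/def2-TZVP it is -40.7 kcal/mol; the shift is -2.7 kcal/mol. Within the class, over 108 counted steps, the shift has its median at -3.8 kcal/mol; -4.7 kcal/mol to -2.8 kcal/mol holds eight of ten; this step, one of those counted, lies over that span. Given a further step of the class, take 3.8 kcal/mol off its reaction energy at M06-2X/def2-TZVP to estimate the one at ωB97M-V/def2-TZVP; 1.0 kcal/mol is the margin, as far as that span reaches from the median; that margin is on the change of level alone. This step by the rule: -38.0 kcal/mol less 3.8 kcal/mol comes to -41.8 kcal/mol; at ωB97M-V/def2-TZVP the calculation gives -40.7 kcal/mol, a gap of 1.1 kcal/mol, outside the margin; if the 3.8 kcal/mol is left out, the gap comes to 2.7 kcal/mol.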